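Start with the groups on and next to the reacting atoms in `[CH4:1].[H]/[N:7]=[CH:8]/[C:3](O)=[C:6]=C>>C=[C:6](/[C:3](O)=[CH:8]\[NH2:7])[CH3:1]`. The steps of one class all share one pattern of changing bonds between the same elements; in this step a carbon-carbon bond forms, a hydrogen-nitrogen bond forms, a carbon-hydrogen bond breaks, a carbon-carbon single bond becomes a double bond, a carbon-carbon double bond becomes a single bond and a carbon-nitrogen double bond becomes a single bond; the members are steps that start from two molecules, taken from a public data set and computed anew. For the class it counts which bonds change and which of them share an atom, nothing else in the molecules; no member has more than 9 non-hydrogen atoms. Methane brings C1 with its four hydrogens, H1 among them, and no other group sits on that carbon. The other molecule is an open chain with an imine at one end and an allene at the other. N7 is the imine nitrogen and carries one hydrogen. C8, its partner in the carbon-nitrogen double bond, also carries one hydrogen and is joined to C3. C3 carries a hydroxyl group and forms one end of the allene. C6 is the central allene carbon, double-bonded to C3 on one side and to a terminal methylene group on the other, with no hydrogen of its own. C1-H1 breaks, and H1 goes to nitrogen in the new bond N7-H1. C1 goes to C6, where the new bond C1-C6 forms. Along the chain, N7-C8 drops to a single bond, C3-C8 rises to a double bond and C3-C6 drops to a single bond. At the saddle point the reacting atoms C1, H1, N7, C8, C3 and C6 form a ring of six atoms. In the product, C1 is a methyl group on C6, and N7 is an amino group on C8 with two hydrogens. Both barriers are electronic energies in the gas phase, counted from the separated molecules, on geometries from B3LYP-D3(BJ)/def2-SVP. 59.1 kcal/mol at M06-2X/def2-TZVP, 59.8 kcal/mol at ωB97M-V/def2-TZVP: this step's barrier moves by +0.7 kcal/mol between the two. Of its class 51 steps are computed alike: for them that move has a median of +0.7 kcal/mol, and eight of ten lie between -0.1 kcal/mol and +1.1 kcal/mol: this step lies inside that span. The class moves by +0.7 kcal/mol in the median, by less than its allowance; on a single step the median may help or not; the barrier at ωB97M-V/def2-TZVP of a next step computed alike is estimated by its barrier at M06-2X/def2-TZVP with the class's median added, give or take 0.8 kcal/mol: the sum lay that near in eight of ten or more of the steps counted. This step itself: 59.1 kcal/mol at M06-2X/def2-TZVP against 59.8 kcal/mol at ωB97M-V/def2-TZVP, 0.7 kcal/mol apart; with the median added 59.8 kcal/mol, 0.0 kcal/mol apart: within the allowance. The 51 steps counted include this step.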